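Which bonds have to be made in `CCC[C:7]#[N+:4][S-:9].c1cc([C:3]#[CH:1])co1>>CCC[c:7]1[n:4][s:9][c:3](-c2ccoc2)[cH:1]1`, and what does the calculation make of its barrier?

As drawn, from left to right, this step is a 1,3-dipolar cycloaddition of a nitrile sulfide to an alkyne. C7-C1 and S9-C3 are the two bonds to make, and no bond breaks as drawn. One molecule is the nitrile sulfide: a propyl chain stands on C7, C7 is triple-bonded to N4, which carries the positive formal charge, and N4 is singly bonded to S9, which carries the negative one. The other molecule is a terminal alkyne: C1 bears a hydrogen, and C3 bears a furan ring, attached through a ring carbon one atom removed from the ring oxygen. C7-C1 joins the carbon with the propyl chain to the alkyne end with the hydrogen, and S9-C3 joins the sulfur to the alkyne end with the furan. The product is a five-membered ring of three carbons, one nitrogen and one sulfur. C7-N4 and C1-C3, triple bonds in the two molecules, are ring bonds there.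

Nothing was optimised in a solvent model: the gas-phase geometries are kept, and the energy in such a model is computed on them as they are; as its zero a barrier has the separated molecules; the barriers told here are electronic energies, all at B3LYP-D3(BJ)/def2-SVP. For this step a barrier of 6.8 kcal/mol in the gas phase stands beside one of 9.7 kcal/mol in a conductor-like polarizable continuum model of acetonitrile: the change of medium shifts the barrier by +2.9 kcal/mol. With 413 steps of this class counted, the median shift of the barrier is +2.5 kcal/mol; eight of ten lie between +1.9 kcal/mol and +3.8 kcal/mol; this step is one of the counted; it lies within that span. If a further step of this class is in question, to get the barrier in the conductor-like model of acetonitrile, add 2.5 kcal/mol to the one in the gas phase; the margin that goes with the estimate is 1.3 kcal/mol (so far does the span reach from its median); what the margin covers is the shift's spread among the counted steps, not a model's error; at 1.3 kcal/mol the margin is over half of the median's 2.5 kcal/mol: the rule says which way the barrier shifts rather than how far. On the present step 6.8 kcal/mol plus 2.5 kcal/mol comes out at 9.3 kcal/mol, beside 9.7 kcal/mol computed in the conductor-like model of acetonitrile, so that 0.4 kcal/mol lies between the two, inside the margin; the barrier in the gas phase, left as it is, lies 2.9 kcal/mol from the value computed in the conductor-like model of acetonitrile.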